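`Cl[C:7](=[CH2:2])[CH:4]=[O:5].C1CO[CH:9]=[CH:8]C1>>Cl[C:7]1=[CH:4][O:5][C@@H:8]2CCCO[C@@H:9]2[CH2:2]1`

`F[C:7](=[CH2:2])[CH:4]=[O:5].C1CO[CH:9]=[CH:8]C1>>F[C:7]1=[CH:4][O:5][C@H:8]2CCCO[C@H:9]2[CH2:2]1`

The two reactions drawn here belong to one class: read from left to right, each is a hetero-Diels-Alder reaction of a heterodiene with an alkene.

The single change between the two structures is the atom on C7: the chloro member carries chlorine there, and the fluoro member carries fluorine. In each member the heterodiene is an unsaturated aldehyde. Its terminal methylene carbon C2 is doubly bonded to C7, C7 is singly bonded to the aldehyde carbon C4, and C4 is doubly bonded to O5. The alkene is the same molecule in both members: a dihydropyran, a six-membered ring with one oxygen, whose double bond joins C9 and C8. C9 is the alkene carbon attached to the ring oxygen.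

Two bonds form in each reaction: C2-C9 and O5-C8. In the drawn product, C2-C7 drops to a single bond, C4-O5 drops to a single bond, C9-C8 drops to a single bond, and C7-C4 rises to a double bond. The halogen stands on C7, an inner atom of the heterodiene that is an end of neither new bond and lies next to C2. Each product has two fused six-membered rings: the new ring, made of O5, C4, C7, C2, C9 and C8, and the original ring of the dihydropyran, which shares C9 and C8 with it. The halogen remains on C7 in the new ring.

No structure is optimised anew for either level: the geometries are those of B3LYP-D3(BJ)/def2-SVP; all barriers here are electronic energies in the gas phase; no lower barrier is named where the two lie within 1.0 kcal/mol; the two barriers have the same kind of zero: the separated molecules.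

At B3LYP/def2-SVP the calculation gives 29.1 kcal/mol for the chloro member and 31.3 kcal/mol for the fluoro member: the chloro member has the lower barrier, by 2.2 kcal/mol.

The chloro member's barrier stands at 20.6 kcal/mol and the fluoro member's at 23.6 kcal/mol at B3LYP-D3(BJ)/def2-SVP, a gap of 3.0 kcal/mol with the chloro member as the lower.

From B3LYP/def2-SVP to B3LYP-D3(BJ)/def2-SVP the chloro member's barrier moves by -8.5 kcal/mol and the fluoro member's by -7.7 kcal/mol; the fluoro member's barrier less the chloro member's makes a gap of +2.2 kcal/mol before the change and of +3.0 kcal/mol after, a move of 0.8 kcal/mol.

Over 110 counted pairs, made of 138 reactions of this class, the median size of a barrier's move is 7.3 kcal/mol, that of a gap's move 0.3 kcal/mol; 0.6 kcal/mol or less is the move of eight gaps in ten; the order that is called at B3LYP/def2-SVP, in 71 pairs, stands at B3LYP-D3(BJ)/def2-SVP in 64, is turned round in none and is too close to call in 7; the class's count takes in this pair too.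

If a further pair of this class is in question, the estimate of the gap at B3LYP-D3(BJ)/def2-SVP is the gap at B3LYP/def2-SVP, to within 0.6 kcal/mol in eight cases of ten; a barrier by itself moves by 7.3 kcal/mol in the median, at least twice as far as a gap (0.3 kcal/mol); what is counted is what the change of level does to a pair's gap, not the error of either level.

Here the gap moves by 0.8 kcal/mol, which is beyond the allowance of 0.6 kcal/mol; and the order stands: the lower barrier is the chloro member's at B3LYP/def2-SVP and at B3LYP-D3(BJ)/def2-SVP.

How often such an estimate holds was counted on some computed cases of the class; for further cases it may hold less often.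

The members are compared by their endo transition states, and the exo ones are left out.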